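`COC(=O)[C:2]#[N+:6][N-:7]C.CCC[C:1]#[C:9]C`

Two bonds have to form, C2-C9 and N7-C1, and none has to break outright, as you can read from this reaction: `COC(=O)[C:2]#[N+:6][N-:7]C.CCC[C:1]#[C:9]C>>CCC[c:1]1[n:7](C)[n:6][c:2](C(=O)OC)[c:9]1C`. The step drawn here, read from left to right, is a 1,3-dipolar cycloaddition of a nitrile imine to an alkyne. What is each molecule? The nitrile imine is a chain of three atoms: C2, N6 and N7. C2 carries the methyl ester group and is triple-bonded to N6, which has the formal positive charge, while N7 has the formal negative charge and carries a methyl group. In the alkyne, the triple bond joins C1 and C9; C1 carries a propyl group and C9 a methyl group. And what becomes of the two triple bonds? C2-N6 and C9-C1 each drop to a double bond. What is new in the product, `CCC[c:1]1[c:9](C)[c:2](C(=O)OC)[n:6][n:7]1C`? You now have a five-membered ring of C1, C9, C2, N6 and N7, and both formal charges are gone. N7 bears C1 as well as its methyl group, and C2 bears C9 as well as its ester group. Electronic energies in the gas phase, barriers from the separated molecules; both levels on geometries from B3LYP-D3(BJ)/def2-SVP. The barrier of this step: 13.8 kcal/mol at B3LYP/def2-SVP; 6.0 kcal/mol at B3LYP-D3(BJ)/def2-SVP; the move, -7.8 kcal/mol. The 112 steps of its class computed alike show -6.0 kcal/mol in the median for that change, eight of ten between -7.6 kcal/mol and -4.8 kcal/mol: this step lies under the lower end of that span. The barrier at B3LYP-D3(BJ)/def2-SVP of a next step computed alike is estimated by its barrier at B3LYP/def2-SVP with the class's median added, give or take 1.6 kcal/mol: in the class itself that held for eight of ten or more of the steps. Taken as it is, this step's barrier at B3LYP/def2-SVP misses the one at B3LYP-D3(BJ)/def2-SVP by 7.8 kcal/mol; adding the median gives 7.8 kcal/mol and leaves 1.8 kcal/mol: outside the allowance. This step is not among the 112 steps counted.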